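The structures in `[CH3:3][OH:1].C1CC([C:9](C2CC2)=[O:7])C1>>[CH2:3]=[O:1].C1CC([C@H:9](C2CC2)[OH:7])C1` place a hydroxyl group on C3 and two carbocyclic rings on C9. As drawn, from left to right, this step is an uncatalysed transfer of two hydrogens from an alcohol to a carbonyl group. The alcohol is methanol, `[CH3:3][OH:1]`: C3 bears three hydrogens, one of them named H3, and is bonded to O1, which bears H1. The carbonyl compound is a ketone, `[O:7]=[C:9](C1CCC1)C1CC1`: C9 is double-bonded to O7 and carries a cyclobutyl group and a cyclopropyl group, each attached through a ring carbon that bears one hydrogen. A four-membered ring and a three-membered ring thus flank the carbonyl carbon, and neither C9 nor O7 bears a hydrogen as drawn. No atom carries a formal charge in any of the four species. Between the two molecules, H3 leaves C3 for C9, and H1 leaves O1 for O7. H3-C3 breaks and H3-C9 forms; O1-H1 breaks and H1-O7 forms. C3-O1 rises to a double bond, and C9-O7 drops to a single bond. O1 stays on C3 and O7 stays on C9, and no carbon-carbon bond forms or breaks, so both carbon skeletons pass unchanged into the products. These are formaldehyde, `[CH2:3]=[O:1]`, with its new double bond between C3 and O1, and the secondary alcohol `[OH:7][C@H:9](C1CCC1)C1CC1`, in which C9 now bears the former H3 and a hydroxyl group made up of O7 and the former H1. With four different substituents, C9 is a stereocentre in this alcohol. Electronic energies in the gas phase, barriers from the separated molecules; both levels on geometries from B3LYP-D3(BJ)/def2-SVP. This step's barrier is 24.1 kcal/mol at B3LYP-D3(BJ)/def2-SVP and 32.9 kcal/mol at ωB97M-V/def2-TZVP: it moves by +8.8 kcal/mol. The class's own record, 75 steps computed alike: a median move of +9.1 kcal/mol, eight of ten from +8.6 kcal/mol to +9.8 kcal/mol: this step lies inside that span. What to allow for on a next step of this class computed alike: 0.7 kcal/mol around the barrier at B3LYP-D3(BJ)/def2-SVP with the class's median added, as in eight of ten or more of these steps. On this step itself 24.1 kcal/mol with the median added gives 33.2 kcal/mol, 0.3 kcal/mol from the 32.9 kcal/mol at ωB97M-V/def2-TZVP: within that allowance; taken as it is, the barrier at B3LYP-D3(BJ)/def2-SVP misses that at ωB97M-V/def2-TZVP by 8.8 kcal/mol; this step is one of the 75 steps counted.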